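`CC(Cl)=[C:8]=[O:3].C[C:2](F)=[C:6]=O`

A methyl group and a chlorine atom stand on the carbon next to C8 in `CC(Cl)=[C:8]=[O:3]`, and a methyl group and a fluorine atom stand on C2 in `C[C:2](F)=[C:6]=O`. The reaction as drawn is `CC(Cl)=[C:8]=[O:3].C[C:2](F)=[C:6]=O>>C/C(Cl)=[C:8]1/[O:3][C:6](=O)[C@:2]1(C)F`. Both reactants are ketenes: each holds a chain of carbon, carbon and oxygen joined by two double bonds. In the chlorine-bearing ketene, C8 is the middle carbon of the chain and O3 its oxygen, so the carbon with the chlorine atom stands outside the set of reacting atoms. In the fluorine-bearing ketene, C2 is the substituted end of the chain and C6 its middle carbon, and the oxygen on C6 carries no label.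

The two molecules react through different double bonds. The chlorine-bearing ketene uses its carbon-oxygen double bond, C8-O3, and the fluorine-bearing ketene uses its carbon-carbon double bond, C2-C6. C2-C8 forms and C6-O3 forms: two new bonds tie the molecules into one. C2-C6 drops to a single bond, and C8-O3 drops to a single bond.

The product `C/C(Cl)=[C:8]1/[O:3][C:6](=O)[C@:2]1(C)F` holds a four-membered ring. Its ring atoms run C8, O3, C6, C2 and back to C8. C6 keeps its unlabelled oxygen as a carbonyl group, and O3 is the ring oxygen of an ester group. C2 keeps its methyl group and its fluorine atom and is now bonded to four different groups. C8 keeps its double bond to the carbon with the chlorine atom and the methyl group, and this double bond now stands outside the ring. The open question is the height of the saddle point of this step.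

Each number in a solvent rests on single points at the gas-phase geometries, in electronic energy at B3LYP-D3(BJ)/def2-SVP, and is set against the gas phase; the barrier is counted from the complex of the two partners; up to 0.5 kcal/mol counts as about the same. The calculation gives a barrier of 15.3 kcal/mol in the gas phase. In acetonitrile the conductor-like model lowers the barrier by 3.2 kcal/mol and SMD lowers it by 3.2 kcal/mol. In toluene the conductor-like model lowers the barrier by 1.7 kcal/mol and SMD lowers it by 1.5 kcal/mol. Of the two solvents in the conductor-like model, acetonitrile gives the lower barrier, by 1.5 kcal/mol. Charges are IAO charges. The labelled atoms are C2 and C6 of the fluorine-bearing ketene and C8 and O3 of the chlorine-bearing ketene, and at them C2-C8 and C6-O3 form while C2-C6 and C8-O3 each drop to a single bond. The labelled atoms bear 0.25 e more charge, whatever its sign, at the transition state than at the reactant end of the path. In every 100 steps computed alike whose labelled atoms bear over 0.10 e more charge, signs aside, at the transition state, acetonitrile in the conductor-like model lowers the barrier in 64, raises it in 16 and leaves it about the same in 20: this step belongs to the 64 with the lower barrier; in SMD acetonitrile lowers this step's barrier.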